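What the forecaster could see was the drawn reaction and the bonds that change, along with the level of theory and the medium; it could see no number of the calculation. The reaction as drawn is `[CH:6]#[N+:2][S-:8].COC[C:7]1=[CH:3]CCC1>>COC[C@:7]12CCC[C@H:3]1[CH:6]=[N:2][S:8]2`.

As drawn, from left to right, this step is a 1,3-dipolar cycloaddition of a nitrile sulfide to an alkene.

Partner A is `[CH:6]#[N+:2][S-:8]`, which bears N2, C6 and S8, and partner B is `COC[C:7]1=[CH:3]CCC1`, which bears C3 and C7. Reading along partner A, C6 carries one hydrogen and is joined to N2 by a triple bond, and N2 is joined to S8. N2 carries the formal positive charge and S8 the formal negative charge. Partner B is a five-membered carbon ring with one double bond. That double bond joins C3 and C7. C3 carries a hydrogen and C7 carries the methoxymethyl group. Two bonds form, C6-C3 and S8-C7. C3-C7 drops to a single bond, and C6-N2 is drawn triple on the left and double on the right. In the product C3 and C7 are the two atoms shared by both rings. C7 there has four bonds to atoms other than hydrogen.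

The forecaster judged partner A to be a reactive dipole, and it reasoned that the substituted alkene of partner B should push the barrier up again. The forecaster expected the two forming bonds to differ clearly in length at the saddle point. The forecaster expected C6-C3 to have moved further toward its final length than S8-C7. The forecaster reasoned that the large sulfur atom and the substituted C7 should hold S8-C7 back. The forecaster concluded that the saddle point should lie early since neither bond should be complete there.

Now the calculation, beginning with the geometry. The optimised structure has a C6-C3 distance of 2.23 Å at the transition state. The forecast of 2.25 Å for C6-C3 came out 0.02 Å too long, which counts as a hit. For scale, there is a C6-C3 distance of 1.51 Å at the product end of the path.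

At the sulfur end the same structure has an S8-C7 distance of 2.93 Å at the transition state. The forecast of 2.55 Å for S8-C7 came out 0.38 Å too short. Again for scale, the calculation has an S8-C7 distance of 1.88 Å at the product end of the path.

Lengths alone leave out the bonding itself. By bond order is meant the Wiberg bond order in the IAO basis, by charge the IAO charge, at B3LYP-D3(BJ)/def2-SVP. The two new bonds carry a C6-C3 bond order of 0.27 at the transition state and an S8-C7 bond order of 0.19. The two bonds already present carry a C6-N2 bond order of 2.25 and a C3-C7 bond order of 1.60. C6-C3 stands at 27% of its change in bond order, and S8-C7 stands at 20% of its change in bond order. On average the two forming bonds stand at 24% of their change in bond order. The balance between the two new bonds comes to a synchronicity of 0.85 at the transition state. The blind forecast that the transition state would be early holds: the saddle point is early. The path has a single stage.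

A chemist would next ask how much charge has passed between the two molecules. Partner A has taken up 0.04 e of charge at the transition state, and partner B has given up 0.04 e of charge at the transition state.

That leaves the energies. Barriers are counted from the complex of the two partners; unless something else is named they are given in electronic energy, in the gas phase, at ωB97M-V/def2-TZVP//B3LYP-D3(BJ)/def2-SVP. The frontier orbitals come next. Partner A has the HOMO of partner A at -6.3 eV at B3LYP-D3(BJ)/def2-SVP and the LUMO of partner A at -0.7 eV at B3LYP-D3(BJ)/def2-SVP. Partner B has the HOMO of partner B at -6.6 eV at B3LYP-D3(BJ)/def2-SVP and the LUMO of partner B at 0.3 eV at B3LYP-D3(BJ)/def2-SVP. Across the two partners, the gap from the HOMO of partner A to the LUMO of partner B at B3LYP-D3(BJ)/def2-SVP, 6.6 eV, is larger than the gap from the HOMO of partner B to the LUMO of partner A at B3LYP-D3(BJ)/def2-SVP, 5.9 eV.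

The overall step comes with a reaction energy of -49.2 kcal/mol in electronic energy between the minima at the two ends of the path at ωB97M-V/def2-TZVP//B3LYP-D3(BJ)/def2-SVP in the gas phase.

The price of reaching the saddle point can be split into parts. The 12.2 kcal/mol of electronic energy to distort partner A, the 5.5 kcal/mol of electronic energy to distort partner B and the electronic interaction energy of -14.3 kcal/mol between them add up to the barrier of 3.4 kcal/mol in electronic energy above the separated molecules at B3LYP-D3(BJ)/def2-SVP in the gas phase.

For this step the calculation arrives at a barrier in electronic energy above the complex of the two partners at ωB97M-V/def2-TZVP//B3LYP-D3(BJ)/def2-SVP in the gas phase that comes to 12.8 kcal/mol. The blind forecast of 17.0 kcal/mol for the barrier in electronic energy above the complex of the two partners at ωB97M-V/def2-TZVP//B3LYP-D3(BJ)/def2-SVP in the gas phase came out 4.2 kcal/mol too high.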